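`[CH:7]#[N+:8][O-:1].CC[C:4]#[C:9]C>>CC[c:4]1[o:1][n:8][cH:7][c:9]1C`

`C=C[C:7]#[N+:8][O-:1].CC[C:4]#[C:9]C>>C=C[c:7]1[n:8][o:1][c:4](CC)[c:9]1C`

Each of the two reactions drawn here, read from left to right, is a 1,3-dipolar cycloaddition of a nitrile oxide to an alkyne.

One group separates the two drawings: the hydrogen member has a hydrogen on C7, and the vinyl member has a vinyl group on that same atom, bonded through one of its two carbons. C7 is itself a reacting atom, and the changed group sits directly on it. In each member one molecule is a nitrile oxide, a chain of three atoms: C7 is triple-bonded to N8, N8 carries the formal plus charge, and O1, bonded to N8, carries the formal minus charge. The other molecule is the same in both members: an alkyne of five carbons whose triple bond joins C4 and C9. C4 bears an ethyl group and C9 a methyl group. Two bonds form, C7-C9 and O1-C4, and the drawing shows none that breaks. The triple bonds C7-N8 and C9-C4 end up as ring bonds of the product. Each product is an isoxazole, a five-membered ring running O1, N8, C7, C9, C4. The ethyl group stays on C4 and the methyl group on C9. In the product of the hydrogen member C7 bears a hydrogen; in that of the vinyl member C7 bears the vinyl group, its own carbon-carbon double bond drawn alike on both sides.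

The kind of energy and the medium stay the same throughout: electronic energy, in the gas phase; no structure is optimised anew for either level: the geometries are those of B3LYP-D3(BJ)/def2-SVP; either member's barrier starts from the separated molecules; which barrier is the lower is said only for gaps over 1.0 kcal/mol.

For the hydrogen member the barrier at B3LYP/def2-SVP is 18.6 kcal/mol, for the vinyl member it is 19.8 kcal/mol; between the two lies a gap of 1.2 kcal/mol, the hydrogen member being the lower.

At B3LYP-D3(BJ)/def2-SVP the barrier is 13.6 kcal/mol for the hydrogen member and 13.4 kcal/mol for the vinyl member; the gap, 0.2 kcal/mol, is too close to call.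

The change from B3LYP/def2-SVP to B3LYP-D3(BJ)/def2-SVP moves the hydrogen member's barrier by -5.0 kcal/mol and the vinyl member's by -6.4 kcal/mol; the gap between the two, counted as the vinyl member's barrier less the hydrogen member's, changes from +1.2 kcal/mol to -0.2 kcal/mol, by 1.4 kcal/mol.

Across 101 counted pairs of 82 reactions in this class, the sizes of the moves have these medians: 6.1 kcal/mol for a barrier, 0.5 kcal/mol for a gap; for eight of ten gaps the move is 1.0 kcal/mol or less; 51 of the pairs have a gap that is called at B3LYP/def2-SVP: at B3LYP-D3(BJ)/def2-SVP the order is kept in 40 of these, turned round in none and too close to call in 11; this pair is among those counted.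

When a further pair of the class is taken up, what the gap is at B3LYP/def2-SVP serves as the estimate at B3LYP-D3(BJ)/def2-SVP, and 1.0 kcal/mol is what eight of ten keep within; a barrier by itself moves by 6.1 kcal/mol in the median, at least twice as far as a gap (0.5 kcal/mol); none of these numbers says how accurate either level is.

This pair's own move of the gap, 1.4 kcal/mol, lies beyond the 1.0 kcal/mol of eight in ten; the pair's order, called at B3LYP/def2-SVP, comes too close to call at B3LYP-D3(BJ)/def2-SVP.

How often such an estimate holds was counted on some computed cases of the class; for further cases it may hold less often.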